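Notes to self, on what "the barrier" of one saddle point means. Start with what is drawn: `C[N:3]=[N+:4]=[N-:9].CC(C)O[CH:1]=[C:5](C)C>>CC(C)O[C@@H:1]1[N:9]=[N:4][N:3](C)[C:5]1(C)C`. On the azide, N3 carries the methyl group, N4 in the middle carries the formal positive charge, and N9 at the end carries the formal negative charge and no substituent. On the alkene, C1 carries one hydrogen and the oxygen of the isopropoxy group, while C5 carries two methyl groups. Two bonds form in the drawing, N3-C5 and N9-C1, and they close a ring of five atoms. C5-C1 drops to a single bond, and so does N3-N4.

As drawn, from left to right, this step is a 1,3-dipolar cycloaddition of an azide to an alkene.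

How high does the saddle point of this step sit above the two separated molecules? And once one figure stands, what becomes of it when the kind of energy, the level or the medium changes?

Unless something else is named, barriers are counted from the separated molecules and given in electronic energy, in the gas phase, at ωB97M-V/def2-TZVP//B3LYP-D3(BJ)/def2-SVP. The calculation puts the step at a barrier of 22.4 kcal/mol in electronic energy above the separated molecules at ωB97M-V/def2-TZVP//B3LYP-D3(BJ)/def2-SVP in the gas phase.

Now the kinds of energy, one at a time. Zero-point energy is the vibrational energy that a molecule keeps even in its lowest vibrational state. With that term included, the step has a barrier of 23.4 kcal/mol in electronic energy with zero-point energy above the separated molecules at ωB97M-V/def2-TZVP//B3LYP-D3(BJ)/def2-SVP in the gas phase. Enthalpy is the next stop, and there the saddle point carries a barrier of 22.8 kcal/mol in enthalpy above the separated molecules at ωB97M-V/def2-TZVP//B3LYP-D3(BJ)/def2-SVP in the gas phase. Free energy comes after that, with a barrier of 36.2 kcal/mol in free energy (harmonic, 1 atm) above the separated molecules at ωB97M-V/def2-TZVP//B3LYP-D3(BJ)/def2-SVP in the gas phase. Changing the treatment of the low modes brings a barrier of 36.7 kcal/mol in free energy (low modes after Grimme, 1 atm) above the separated molecules at ωB97M-V/def2-TZVP//B3LYP-D3(BJ)/def2-SVP in the gas phase. The standard state is the last switch to flip. The harmonic version then stands as a barrier of 34.3 kcal/mol in free energy (harmonic, 1 M) above the separated molecules at ωB97M-V/def2-TZVP//B3LYP-D3(BJ)/def2-SVP in the gas phase, and the low-mode version as a barrier of 34.8 kcal/mol in free energy (low modes after Grimme, 1 M) above the separated molecules at ωB97M-V/def2-TZVP//B3LYP-D3(BJ)/def2-SVP in the gas phase.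

Back to bare electronic energy, to compare levels on unchanged structures. In the calculation, on the geometries optimised at B3LYP-D3(BJ)/def2-SVP, the saddle point's and those of the minima on both sides, the barrier in electronic energy above the separated molecules in the gas phase comes to 15.6 kcal/mol at B3LYP-D3(BJ)/def2-SVP, 19.9 kcal/mol at B3LYP-D3(BJ)/def2-TZVP, 16.1 kcal/mol at PBE0-D3(BJ)/def2-SVP and 22.4 kcal/mol at ωB97M-V/def2-TZVP. Taking the geometry's own level as the reference, in electronic energy in the gas phase, the change from B3LYP-D3(BJ)/def2-SVP to B3LYP-D3(BJ)/def2-TZVP//B3LYP-D3(BJ)/def2-SVP raises the barrier, counted from the separated molecules, by 4.3 kcal/mol. With that reference kept, in electronic energy in the gas phase, the change from B3LYP-D3(BJ)/def2-SVP to PBE0-D3(BJ)/def2-SVP//B3LYP-D3(BJ)/def2-SVP moves the barrier, counted from the separated molecules, by 0.5 kcal/mol: the two values count as about the same.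

The medium comes last, four continuum settings in all. For the first model of the polar nitrile solvent, the barrier, counted from the separated molecules, rises by 1.7 kcal/mol on the way from the gas phase into a conductor-like polarizable continuum model of acetonitrile, at B3LYP-D3(BJ)/def2-SVP, in electronic energy. For its second model, the barrier, counted from the separated molecules, moves by 0.3 kcal/mol on the way from the gas phase into the SMD (solvation model based on density) continuum model of acetonitrile, at B3LYP-D3(BJ)/def2-SVP, in electronic energy: the two values count as about the same. Turning to the aromatic solvent, the barrier, counted from the separated molecules, moves by 1.0 kcal/mol on the way from the gas phase into a conductor-like polarizable continuum model of toluene, at B3LYP-D3(BJ)/def2-SVP, in electronic energy: the two values count as about the same. Its second model completes the set: the barrier, counted from the separated molecules, moves by 0.5 kcal/mol on the way from the gas phase into the SMD (solvation model based on density) continuum model of toluene, at B3LYP-D3(BJ)/def2-SVP, in electronic energy: the two values count as about the same.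

Where does the step lead? The step has a reaction energy that comes to -20.1 kcal/mol in electronic energy between the minima at the two ends of the path at B3LYP-D3(BJ)/def2-SVP in the gas phase. The step also has a reaction energy that comes to -26.0 kcal/mol in electronic energy between the minima at the two ends of the path at ωB97M-V/def2-TZVP//B3LYP-D3(BJ)/def2-SVP in the gas phase.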